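Two molecules are drawn. In `Fc1cc(F)cc(/[CH:7]=[S+:4]/[O-:5])c1`, C7 carries a hydrogen and a phenyl ring with two fluorines, and it is double-bonded to S4, which bears O5. The drawing puts a positive charge on S4 and a negative charge on O5. C7 and O5 are the two ends of this three-atom unit, with S4 in the middle. In `FC(F)(F)[C:8]#[CH:2]`, C8 carries the trifluoromethyl group, C2 carries a hydrogen, and a triple bond joins the two.

Which end of the triple bond goes to which end of that unit? There are two ways to pair them. On the path named substituted carbon at oxygen, C7-C2 and O5-C8 form: `Fc1cc(F)cc(/[CH:7]=[S+:4]/[O-:5])c1.FC(F)(F)[C:8]#[CH:2]>>Fc1cc(F)cc([C@@H:7]2[S:4][O:5][C:8](C(F)(F)F)=[CH:2]2)c1`. On the path named substituted carbon at carbon, C7-C8 and O5-C2 form: `Fc1cc(F)cc(/[CH:7]=[S+:4]/[O-:5])c1.FC(F)(F)[C:8]#[CH:2]>>Fc1cc(F)cc([C@H:7]2[S:4][O:5][CH:2]=[C:8]2C(F)(F)F)c1`. Both products carry a ring of five atoms, with S4 bonded to O5 and to C7. In both, C7-S4 drops to a single bond and the bond between C2 and C8 drops to a double bond. C8 sits next to O5 in one product and next to C7 in the other.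

Which pairing should the structures favour? The forecaster reasoned that C7 already carried a large group. It argued that joining C8 to C7 would bring two large groups onto adjacent ring atoms. It thought that the trifluoromethyl group would have to approach past the aryl ring on that path. The forecaster reasoned, probably mistakenly, that the trifluoromethyl group would make C8 the electron-poor end of the triple bond; that end is more likely the terminal carbon, C2. It judged that the negatively charged O5 should be the nucleophilic end of the other partner and that C7 should be the electrophilic end. It reasoned that O5 should pair with C8 and C7 with C2. The forecaster expected that the substituted carbon at oxygen path would have the lower barrier, and it guessed at the size of the gap.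

Energies are given in electronic energy at ωB97M-V/def2-TZVP//B3LYP-D3(BJ)/def2-SVP in the gas phase, unless something else is named, and a barrier is counted from the separated molecules. The two barriers: the blind forecast that the substituted carbon at oxygen path would have the lower barrier does not hold: the barrier in electronic energy above the separated molecules at ωB97M-V/def2-TZVP//B3LYP-D3(BJ)/def2-SVP in the gas phase on the substituted carbon at carbon path, 14.9 kcal/mol, is lower than that on the substituted carbon at oxygen path, 17.4 kcal/mol. The blind forecast of 3.0 kcal/mol for the gap by which the substituted carbon at oxygen path would lie below the other, both barriers taken in electronic energy above the separated molecules at ωB97M-V/def2-TZVP//B3LYP-D3(BJ)/def2-SVP in the gas phase, came out 5.5 kcal/mol too large.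

Where does that leave the two paths? The barrier in electronic energy above the separated molecules at ωB97M-V/def2-TZVP//B3LYP-D3(BJ)/def2-SVP in the gas phase of the substituted carbon at oxygen path lies 2.5 kcal/mol above that of the substituted carbon at carbon path. The substituted carbon at carbon path is favoured over the substituted carbon at oxygen path, of the paths computed.

What do the saddle points look like? On each path the reacting atoms form a ring of five atoms. One path shows C7-C2 at 2.24 Å and O5-C8 at 2.10 Å at the transition state of the substituted carbon at oxygen path. The other path shows C7-C8 at 2.33 Å and O5-C2 at 2.03 Å at the transition state of the substituted carbon at carbon path.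

By bond order is meant the Wiberg bond order in the IAO basis, at B3LYP-D3(BJ)/def2-SVP. On that measure, the transition state is early in both paths. Bond orders also set the two forming bonds of one path beside each other: O5-C2 and C7-C8 are about equally far along at the transition state of the substituted carbon at carbon path. The two paths are about the same in the mean share of their change in bond order that the two forming bonds have made and the synchronicity, all at the transition state.

What of the products? The reaction energy in electronic energy between the separate, relaxed molecules of the two sides at ωB97M-V/def2-TZVP//B3LYP-D3(BJ)/def2-SVP in the gas phase on the substituted carbon at carbon path, -59.9 kcal/mol, is lower than that on the substituted carbon at oxygen path, -56.5 kcal/mol.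

A second pair of barriers comes from the method used for the geometries: the barrier in electronic energy above the separated molecules at B3LYP-D3(BJ)/def2-SVP in the gas phase on the substituted carbon at oxygen path, 8.5 kcal/mol, is higher than that on the substituted carbon at carbon path, 4.8 kcal/mol.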